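`FC(F)(F)[C:10]([CH:3]=[C:7]=[O:9])=[O:5].C[C:4]#[CH:8]>>C[c:4]1[o:5][c:10](C(F)(F)F)[cH:3][c:7](=[O:9])[cH:8]1`

`FC(F)(F)[C:10]([CH:3]=[C:7]=[O:9])=[O:5].CS[C:4]#[CH:8]>>CS[c:4]1[o:5][c:10](C(F)(F)F)[cH:3][c:7](=[O:9])[cH:8]1`

Each of the two reactions drawn here, read from left to right, is a [4+2] cycloaddition of an alpha-oxoketene with an alkyne to a 4H-pyran-4-one.

The single change between the two structures is the group on C4 of the alkyne: a methyl group in the methyl member, and a methylthio group, bound through sulfur, in the methylthio member. The other partner is the same alpha-oxoketene in both. Its ketene unit runs C3, C7, O9; C3 also carries C10, a ketone carbon with the oxygen O5 and a trifluoromethyl group. The alkyne is terminal: C4 is triple-bonded to C8, and C8 carries a hydrogen. In both members two bonds form, O5-C4 and C7-C8, and no bond breaks as drawn. Within the same drawing O5-C10 drops to a single bond, C10-C3 rises to a double bond, C3-C7 drops to a single bond, and C4-C8 drops to a double bond. The changed group stands directly on a reacting atom, C4, the carbon that takes the new bond to O5. The ring in each product has six members. Going round it: O5, C10, C3, C7, C8, C4. C7 holds O9 as a carbonyl oxygen, and the trifluoromethyl group stays on C10, across the ring oxygen O5 from C4.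

Either member's barrier starts from the separated molecules; all barriers here are electronic energies in the gas phase; no lower barrier is named where the two lie within 1.0 kcal/mol; one set of geometries, from B3LYP-D3(BJ)/def2-SVP, serves both levels.

At M06-2X/def2-TZVP, the methyl member has a barrier of 17.8 kcal/mol and the methylthio member one of 9.5 kcal/mol, a gap of 8.3 kcal/mol with the methylthio member as the lower.

For the methyl member the barrier at ωB97M-V/def2-TZVP is 17.4 kcal/mol, for the methylthio member it is 9.8 kcal/mol, a gap of 7.6 kcal/mol with the methylthio member as the lower.

With the change of level the methyl member's barrier moves by -0.4 kcal/mol and the methylthio member's by +0.3 kcal/mol; the gap, the methylthio member's barrier less the methyl member's, goes from -8.3 kcal/mol to -7.6 kcal/mol: a move of 0.7 kcal/mol.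

Across 333 counted pairs of 229 reactions in this class, a barrier's move has a median size of 0.9 kcal/mol, a gap's move one of 0.3 kcal/mol, and eight of ten gaps move by no more than 0.5 kcal/mol; among the 231 pairs with a called gap at M06-2X/def2-TZVP the order is the same at ωB97M-V/def2-TZVP for 212, the other way round for none and too close to call for 19; this pair is among those counted.

Should a further pair of this class come up, the gap at ωB97M-V/def2-TZVP is usually found within 0.5 kcal/mol of the gap at M06-2X/def2-TZVP; the barriers themselves move at least twice as far: 0.9 kcal/mol in the median against 0.3 kcal/mol; none of these numbers says how accurate either level is.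

This pair's gap moves by 0.7 kcal/mol, beyond the allowance of 0.5 kcal/mol; the pair's order holds: the methylthio member has the lower barrier at M06-2X/def2-TZVP and at ωB97M-V/def2-TZVP.

How often such an estimate holds was counted on some computed cases of the class; for further cases it may hold less often.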